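Before any number, what do the structures themselves show? The step as drawn is `C/[N:1]=[C:4](\C1CC1)[CH-:6][N+:2]#[C:9]c1cccc(F)c1>>C[n:1]1[c:4](C2CC2)[cH:6][n:2][c:9]1-c1cccc(F)c1`. N1 carries a methyl group and is double-bonded to C4, which carries the cyclopropyl group. C4 is joined to C6, a carbon with one hydrogen and a formal negative charge. C6 is joined to N2, which has a formal positive charge and a triple bond to C9, and C9 carries the phenyl ring with a fluorine in the meta position. The new bond is C9-N1: it forms between the two ends of the chain. The product is a ring of five atoms.

As drawn, from left to right, this step is a ring closure of a C-imidoyl nitrile ylide to an imidazole.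

How high is the barrier to this closure? And which barrier is meant, given that one saddle point can be quoted in several kinds of energy and at several levels? Those conventions have to be known before anything else. The level is ωB97M-V/def2-TZVP//B3LYP-D3(BJ)/def2-SVP in the gas phase, the energies are given in electronic energy and a barrier is counted from the minimum at the reactant end of the path, unless something else is named.

On that footing, the closure of C9-N1 has a barrier of 2.6 kcal/mol above the minimum at the reactant end of the path, in electronic energy at ωB97M-V/def2-TZVP//B3LYP-D3(BJ)/def2-SVP in the gas phase. That number describes motionless nuclei, and a sceptic asks what vibration does to it. The zero-point correction brings a barrier of 2.2 kcal/mol above the minimum at the reactant end of the path, in electronic energy with zero-point energy at ωB97M-V/def2-TZVP//B3LYP-D3(BJ)/def2-SVP in the gas phase. What about thermal energy? The calculation arrives at a barrier of 1.8 kcal/mol above the minimum at the reactant end of the path, in enthalpy at ωB97M-V/def2-TZVP//B3LYP-D3(BJ)/def2-SVP in the gas phase.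

The free energy of activation is the free energy of the saddle point minus that of the starting minimum, for a stated temperature and standard state. With harmonic vibrations, the step has a barrier of 2.5 kcal/mol above the minimum at the reactant end of the path, in free energy (harmonic, 1 atm) at ωB97M-V/def2-TZVP//B3LYP-D3(BJ)/def2-SVP in the gas phase. Does the treatment of the low modes matter here? Handling them after Grimme yields a barrier of 2.5 kcal/mol above the minimum at the reactant end of the path, in free energy (low modes after Grimme, 1 atm) at ωB97M-V/def2-TZVP//B3LYP-D3(BJ)/def2-SVP in the gas phase. And the standard state? The harmonic treatment then yields a barrier of 2.5 kcal/mol above the minimum at the reactant end of the path, in free energy (harmonic, 1 M) at ωB97M-V/def2-TZVP//B3LYP-D3(BJ)/def2-SVP in the gas phase. Both changes applied at once yield a barrier of 2.5 kcal/mol above the minimum at the reactant end of the path, in free energy (low modes after Grimme, 1 M) at ωB97M-V/def2-TZVP//B3LYP-D3(BJ)/def2-SVP in the gas phase.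

One functional has supplied all of these values. What do others make of the same geometries? One set of structures, the saddle point and the minima on both sides as optimised at B3LYP-D3(BJ)/def2-SVP, gives a barrier in electronic energy above the minimum at the reactant end of the path in the gas phase of 1.4 kcal/mol at B3LYP-D3(BJ)/def2-SVP, 1.7 kcal/mol at B3LYP-D3(BJ)/def2-TZVP, 1.5 kcal/mol at M06-2X/def2-TZVP, 1.2 kcal/mol at PBE0-D3(BJ)/def2-TZVP and 2.6 kcal/mol at ωB97M-V/def2-TZVP. How far does each one stand from the level of the geometries? That needs checking one at a time. With B3LYP-D3(BJ)/def2-SVP as the reference, B3LYP-D3(BJ)/def2-TZVP//B3LYP-D3(BJ)/def2-SVP moves the barrier, counted from the minimum at the reactant end of the path, by no more than 0.3 kcal/mol, in electronic energy in the gas phase: the two values count as about the same. Then, with B3LYP-D3(BJ)/def2-SVP as the reference, M06-2X/def2-TZVP//B3LYP-D3(BJ)/def2-SVP moves the barrier, counted from the minimum at the reactant end of the path, by no more than 0.1 kcal/mol, in electronic energy in the gas phase: the two values count as about the same. Finally, with B3LYP-D3(BJ)/def2-SVP as the reference, PBE0-D3(BJ)/def2-TZVP//B3LYP-D3(BJ)/def2-SVP moves the barrier, counted from the minimum at the reactant end of the path, by no more than 0.2 kcal/mol, in electronic energy in the gas phase: the two values count as about the same.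

One question remains: where does the step lead?

The closure has a reaction energy of -62.2 kcal/mol between the minima at the two ends of the path, in electronic energy at B3LYP-D3(BJ)/def2-SVP in the gas phase.

The closure has a reaction energy of -68.7 kcal/mol between the minima at the two ends of the path, in electronic energy at ωB97M-V/def2-TZVP//B3LYP-D3(BJ)/def2-SVP in the gas phase.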